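Bonds to make in `[CH:4]#[N+:8][CH2-:7].C/[CH:2]=[N:5]/c1ccc(Cl)cc1>>C[C@H:2]1[CH:4]=[N:8][CH2:7][N:5]1c1ccc(Cl)cc1`: C4-C2 and C7-N5, both new on the product side. As drawn, from left to right, this step is a 1,3-dipolar cycloaddition of a nitrile ylide to an imine.

On the left stands the nitrile ylide `[CH:4]#[N+:8][CH2-:7]`, the bare parent: C4 carries one hydrogen and a triple bond to N8, N8 has the formal plus charge, and C7 is a methylene end with the formal minus charge. Its partner is the imine `C/[CH:2]=[N:5]/c1ccc(Cl)cc1`, drawn with the methyl group on C2 and the para-chlorophenyl group on N5 on opposite sides of the double bond. C2 also carries one hydrogen.

The right side holds one neutral molecule, `C[C@H:2]1[CH:4]=[N:8][CH2:7][N:5]1c1ccc(Cl)cc1`, a five-membered ring of C2, C4, N8, C7 and N5. C4-C2 joins the hydrogen-bearing carbon end of the ylide to the methyl-bearing imine carbon, and C7-N5 joins the methylene end to the aryl-bearing imine nitrogen. Nothing breaks outright: C2-N5 drops to a single bond, and the carbon-nitrogen triple bond of the ylide stands as a double bond in the ring, next to C2. The formal charges of the ylide are gone. N5 ends up with three single bonds, to C2, C7 and the aryl carbon. C2 is a stereocentre in the product, drawn as a single enantiomer.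

The level is B3LYP-D3(BJ)/def2-SVP in the gas phase, for geometries and harmonic frequencies too; throughout this class two molecules become one; for both reaction energies the reactant side's energy is taken off the product side's: a difference between the separate, relaxed molecules of the two sides; 298.15 K, every species an ideal gas at 1 atm. For this step the calculation gives a reaction energy of -64.0 kcal/mol in electronic energy and of -44.3 kcal/mol in free energy: its correction is +19.7 kcal/mol. The entropy term alone comes to +14.6 kcal/mol: the product is one molecule where two moved and turned freely, and that motion is now vibration; the rest of the correction, +5.1 kcal/mol, is zero-point energy and thermal enthalpy. Over all 22,021 computed steps in which two molecules become one, whatever their class, none larger than 28 non-hydrogen atoms, the median of the corrections is +18.1 kcal/mol and four in five fall between +16.1 kcal/mol and +19.7 kcal/mol; without a class to go by, the estimate is the electronic reaction energy plus 18.1 kcal/mol, give or take 2.0 kcal/mol. That margin comes from the classes counted, most of them cycloadditions, and does not hold for every class: many steps that join two molecules add only about 15 kcal/mol. Within the class, over 45 counted steps, the correction has its median at +19.3 kcal/mol; +18.7 kcal/mol to +20.1 kcal/mol holds four of five; the step told here stands inside that range. Knowing the class sharpens the estimate: add 19.3 kcal/mol to the electronic reaction energy of a further step to reach the one in free energy, margin 0.8 kcal/mol (how far that range reaches from its median); such a margin covers the correction alone and says nothing of how accurate either reaction energy is. The coarser rule, worked on this step, gives -45.9 kcal/mol where the calculation has -44.3 kcal/mol: 1.6 kcal/mol apart, inside the coarser rule's margin of 2.0 kcal/mol. By the class's rule the estimate is -64.0 kcal/mol plus 19.3 kcal/mol, or -44.7 kcal/mol: a gap of 0.4 kcal/mol to the computed -44.3 kcal/mol, inside that rule's margin of 0.8 kcal/mol; the nearer estimate is the class's.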